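`CNC(=O)[C@:2]12C[C@H](C(N)=O)[C@H:1]([N:9]=[N:8]1)[N:3]=[N:4]2`

Notes to self. C2-N4 and N3-C1 are the two bonds that have to break in `CNC(=O)[C@:2]12C[C@H](C(N)=O)[C@H:1]([N:9]=[N:8]1)[N:3]=[N:4]2>>CNC(=O)[C:2]1=[N:8][N:9]=[CH:1][C@@H](C(N)=O)C1.[N:3]#[N:4]`, and the drawing shows nothing forming between atoms that were unbonded. The step drawn here, read from left to right, is a retro-Diels-Alder loss of dinitrogen from the bridged adduct of an azine and an alkene or allene.

Reading the left side: C1 and C2 are the two bridgeheads, and three bridges of two atoms each join them. One bridge is N3 and N4, one is N9 and N8, and the third is carbon, a methylene next to C2 and a ring carbon next to C1 that carries the carboxamide group. C2 also carries the methylamide group. When C2-N4 and N3-C1 break, N3 and N4 leave as `[N:3]#[N:4]`, with N4-N3 ending as a triple bond. What is left is `CNC(=O)[C:2]1=[N:8][N:9]=[CH:1][C@@H](C(N)=O)C1`, a six-membered ring made of C2, N8, N9, C1 and the two carbons of the third bridge. In that ring C2-N8 and C1-N9 rise to double bonds, and N9-N8 drops to a single bond. The transition state has the methylamide carbonyl turned s-trans to the forming C2-N8 double bond.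

Open points. How high is the climb to that saddle point? From which zero is it counted? Does the figure move when the level changes on the same geometries? And where does the step end up in energy?

Convention for these notes: unless something else is named, barriers are counted from the reactant at its lowest located minimum and given in electronic energy, in the gas phase, at ωB97M-V/def2-TZVP//B3LYP-D3(BJ)/def2-SVP. For this step the calculation gives a barrier of 9.9 kcal/mol above the reactant at its lowest located minimum, in electronic energy at ωB97M-V/def2-TZVP//B3LYP-D3(BJ)/def2-SVP in the gas phase.

Now the starting point. The left side is one molecule, so the question of two partners drops out. The path has its own minimum on the left, and the count from it comes to a barrier of 9.9 kcal/mol above the minimum at the reactant end of the path, in electronic energy at ωB97M-V/def2-TZVP//B3LYP-D3(BJ)/def2-SVP in the gas phase.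

Next, the level of theory. Level after level on the same structures (the saddle point and the minima on both sides, from B3LYP-D3(BJ)/def2-SVP), the barrier in electronic energy above the reactant at its lowest located minimum in the gas phase reads 7.2 kcal/mol at B3LYP-D3(BJ)/def2-SVP, 6.5 kcal/mol at B3LYP/6-31G(d), 7.3 kcal/mol at B3LYP-D3(BJ)/6-31G(d) and 9.9 kcal/mol at ωB97M-V/def2-TZVP. Two of these can be set against the level that produced the geometries. For the first, with B3LYP-D3(BJ)/def2-SVP as the reference, B3LYP/6-31G(d)//B3LYP-D3(BJ)/def2-SVP moves the barrier, counted from the reactant at its lowest located minimum, by no more than 0.7 kcal/mol, in electronic energy in the gas phase: the two values count as about the same. For the second, with B3LYP-D3(BJ)/def2-SVP as the reference, B3LYP-D3(BJ)/6-31G(d)//B3LYP-D3(BJ)/def2-SVP moves the barrier, counted from the reactant at its lowest located minimum, by no more than 0.1 kcal/mol, in electronic energy in the gas phase: the two values count as about the same.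

Last, where the step leads. The step comes out with a reaction energy of -40.5 kcal/mol between the minima at the two ends of the path, in electronic energy at B3LYP-D3(BJ)/def2-SVP in the gas phase. The calculation also has a reaction energy of -42.4 kcal/mol between the minima at the two ends of the path, in electronic energy at ωB97M-V/def2-TZVP//B3LYP-D3(BJ)/def2-SVP in the gas phase.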